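Starting at the reactant end, with the two partners as drawn. The whole step: `c1csc([C:9]#[N+:5][O-:6])c1.CS/[CH:8]=[CH:2]/C>>CS[C@H:8]1[O:6][N:5]=[C:9](c2cccs2)[C@@H:2]1C`. As drawn, from left to right, this step is a 1,3-dipolar cycloaddition of a nitrile oxide to an alkene.

One partner is `c1csc([C:9]#[N+:5][O-:6])c1`: a thiophene ring carries C9 on its carbon next to sulfur, C9 is triple-bonded to N5, and N5 is bonded to O6, with a formal plus on N5 and a formal minus on O6. The other partner is `CS/[CH:8]=[CH:2]/C`: C2 and C8 share the double bond, C8 carries the methylsulfanyl group and C2 carries the methyl group.

Now the drawn product, `CS[C@H:8]1[O:6][N:5]=[C:9](c2cccs2)[C@@H:2]1C`. Its new ring has five atoms: C8 joined to O6, O6 to N5, N5 to C9 by a double bond, C9 to C2, and C2 back to C8. The thiophene stays on C9, the methylsulfanyl group stays on C8, the methyl group stays on C2. Reading the two sides against each other, two bonds form, C9-C2 and O6-C8, and C2-C8 drops to a single bond. So C9 pairs with C2 and O6 pairs with C8. Those new bonds are the ones to track from here on.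

The bond orders are of Wiberg's kind, in the IAO basis. What follows is electronic energy at B3LYP-D3(BJ)/def2-SVP in the gas phase, with each barrier counted from the complex of the two partners, wherever nothing else is named.

Look at C9-C2 and O6-C8 on the climb. 24% of the way along the stretch of the path in which the bonds change, the electronic energy at B3LYP-D3(BJ)/def2-SVP in the gas phase lies 16.1 kcal/mol above the complex of the two partners; C9-C2 measures 2.22 Å (bond order 0.26), O6-C8 measures 2.49 Å (0.15).

Where does the transition state lie? The transition state comes at 28% of the stretch of the path in which the bonds change. Its height in the calculation is a 16.3 kcal/mol barrier in electronic energy above the complex of the two partners at B3LYP-D3(BJ)/def2-SVP in the gas phase. Beside that stands an 18.4 kcal/mol barrier in electronic energy above the complex of the two partners at ωB97M-V/def2-TZVP//B3LYP-D3(BJ)/def2-SVP in the gas phase.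

How far have the forming bonds come at the transition state? The two forming bonds have made 25% of their change in bond order at the transition state, on average: by that measure (under 40% early, over 60% late) it is early; where it lies on the way, in per cent of the stretch, is another measure.

Do C9-C2 and O6-C8 change together or one after the other? Along the path C9-C2 changes before O6-C8. In terms of position on the path, C9-C2 is half changed at 38% of the stretch of the path in which the bonds change, and O6-C8 is half changed at 60% of that stretch. Along the path the bonds change in one stage.

Now C9-C2 and O6-C8 again, on the descent. 74% of the way along the stretch of the path in which the bonds change, the electronic energy at B3LYP-D3(BJ)/def2-SVP in the gas phase lies 7.8 kcal/mol below the complex of the two partners; C9-C2 measures 1.60 Å (bond order 0.89), O6-C8 measures 1.98 Å (0.59). The point at 74% of that stretch is not the path's end: its energy stands 26.8 kcal/mol above the minimum at the product end of the path. The step as a whole comes out at a -34.6 kcal/mol reaction energy in electronic energy between the minima at the two ends of the path at B3LYP-D3(BJ)/def2-SVP in the gas phase. On the same geometries the more reliable ωB97M-V/def2-TZVP gives this step a reaction energy of -45.4 kcal/mol.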